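Can you take me through this step from its structures, atom by atom?

Gladly: begin with the groups that sit on the reacting atoms, and keep the labelled drawing in front of you, `[F:1][C:9][F:3].CC(C)(c1ccc(C(F)(F)F)cc1)[C:6]#[CH:8]>>CC(C)(c1ccc(C(F)(F)F)cc1)[C:6]1=[CH:8][C@@:9]1([F:1])[F:3]`. The step drawn here, read from left to right, is an addition of a singlet carbene to an alkyne (a cyclopropene forms).

The reacting atoms are three carbons: C9 in one partner, C6 and C8 in the other. One partner, `[F:1][C:9][F:3]`, is a single carbon, C9, with the fluorine atoms F1 and F3 on it and nothing else. The other partner, `[CH:8]#[C:6]C(C)(C)c1ccc(C(F)(F)F)cc1`, is a terminal alkyne. At its open end, C8 carries a single hydrogen. At its inner end, C6 is attached to a carbon that bears two methyl groups and a benzene ring and has no hydrogen of its own. That benzene ring carries a trifluoromethyl group para to the point of attachment.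

The right-hand side holds one molecule, `CC(C)([C:6]1=[CH:8][C:9]1([F:1])[F:3])c1ccc(C(F)(F)F)cc1`, and no by-product is drawn beside it: every atom of the two partners is in it. Two bonds are new there, C9-C8 and C9-C6, and each joins C9 to one end of the former alkyne. C8-C6, a triple bond on the left, is a double bond on the right. No bond is drawn as broken. C9 is bonded to two atoms on the left and to four on the right. The product's ring has three members, with a double bond in it and both fluorine atoms on its remaining carbon.

A single level serves throughout, B3LYP-D3(BJ)/def2-SVP in the gas phase, for geometries and harmonic frequencies too; the class is one in which two molecules become one; a reaction energy here is the product side's energy less the reactant side's, taken between the separate, relaxed molecules of the two sides; free energies are for ideal gases at 298.15 K, each species at 1 atm. The electronic reaction energy of this step, -58.3 kcal/mol, becomes -42.1 kcal/mol in free energy: the correction amounts to +16.2 kcal/mol. Two molecules end as one, so free motion has turned into vibration: the entropy term alone comes to +13.3 kcal/mol; the rest of the correction, +2.9 kcal/mol, is zero-point energy and thermal enthalpy. Leaving the class aside and counting all 22,021 computed steps in which two molecules become one, none larger than 28 non-hydrogen atoms, the median of the corrections is +18.1 kcal/mol and four in five fall between +16.1 kcal/mol and +19.7 kcal/mol; for a step whose class is not counted, that gives: electronic reaction energy plus 18.1 kcal/mol, margin 2.0 kcal/mol. The margin is too narrow for some kinds of joining, though, whose correction is only about 15 kcal/mol. Among 239 counted steps of this class the median correction is +16.0 kcal/mol; +15.2 kcal/mol to +16.9 kcal/mol holds four in five; this step lies inside that range. The finer rule puts the reaction energy in free energy of a further step of the class at its electronic reaction energy plus 16.0 kcal/mol, margin 0.9 kcal/mol, as far as that range reaches from the median; a margin here is on the correction alone, not on the reaction energy's own accuracy. For this step the coarser estimate is -40.2 kcal/mol, the computed value -42.1 kcal/mol: 1.9 kcal/mol away, inside the coarser rule's margin of 2.0 kcal/mol. Worked with the class's median, -58.3 kcal/mol plus 16.0 kcal/mol comes to -42.3 kcal/mol, 0.2 kcal/mol from the computed -42.1 kcal/mol, inside the class's margin of 0.9 kcal/mol; on this step the class's rule is the closer of the two. With the geometries unchanged, a better level, ωB97M-V/def2-TZVP, gives this step an electronic reaction energy of -50.7 kcal/mol.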